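`C[C@H:2]1[NH:7][C:14](=O)[CH2:1]1>>C[CH:2]=[CH2:1].O=[C:14]=[NH:7]` is the first reaction, `O[C@H:8]([C:4]#[N:5])[CH:11]=[O:3]>>[O+:3]#[C-:11].O[CH:8]=[C:4]=[NH:5]` the second.

What goes into the first reaction is a single molecule, `C[C@H:2]1[NH:7][C:14](=O)[CH2:1]1`. It is a lactam, a cyclic amide, and its ring has four members. Around the ring the atoms run C2, N7, C14, C1 and back to C2. C2 is a ring carbon that carries a methyl group and one hydrogen, and the drawing marks it as a stereocentre. N7 is the amide nitrogen and holds one hydrogen. C14 is the carbonyl carbon, doubly bonded to an oxygen that stands outside the ring. C1 is a methylene group between C14 and C2.

Two of the four ring bonds are cut, and they share no atom. C1-C14 breaks, which parts the methylene carbon from the carbonyl carbon. C2-N7 breaks, which parts the methyl-bearing carbon from the nitrogen. The two ring bonds that remain change as well: C2-C1 rises to a double bond, and N7-C14 rises to a double bond. Nothing is joined that was unjoined at the start. At the transition state the reacting atoms form a ring of four atoms.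

Two molecules come out. `C[CH:2]=[CH2:1]` is propene: C2 and C1 share the double bond, and the methyl group stays on C2. `O=[C:14]=[NH:7]` is isocyanic acid: N7 with its hydrogen at one end, the oxygen at the other, and C14 in the middle with a double bond to each. The stereocentre at C2 is gone. Every hydrogen stays on the atom that held it at the start: three on the methyl carbon, one on C2, two on C1 and one on N7, seven bonds to hydrogen by count.

Each barrier is counted from the minimum at the reactant end of the path; all stand at ωB97M-V/def2-TZVP on geometries from B3LYP-D3(BJ)/def2-SVP in the gas phase. Temperature 298.15 K; zero-point and thermal terms from a frequency calculation at B3LYP-D3(BJ)/def2-SVP. The first reaction's barrier in kcal/mol: electronic energy 52.1; with zero-point energy 49.2; enthalpy 49.6; free energy (harmonic, 1 atm) 48.5; free energy (low modes after Grimme, 1 M) 48.7.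

The second reaction also starts from a single molecule, `O[C@H:8]([C:4]#[N:5])[CH:11]=[O:3]`. Its centre is C8, a carbon with four different partners: a hydroxyl group, a hydrogen, a cyano group and a formyl group. The cyano group is C4 triply bonded to N5. The formyl group is C11, doubly bonded to O3 and carrying H11. The molecule is an open chain with no ring. It has three bonds to hydrogen: one on the hydroxyl oxygen, one on C8, and the one that ties H11 to C11.

Two bonds break here and one forms. C11-H11 breaks and N5-H11 forms, which moves the formyl hydrogen to the cyano nitrogen. C8-C11 breaks, which frees the formyl carbon from the chain. C8-C4 rises to a double bond. The triple bond of the cyano group is drawn as a double bond in the product, and the carbonyl double bond is drawn as a triple bond in the fragment that leaves. At the transition state five of the six named atoms form a ring, and a bond that changes lies outside it.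

Again two molecules come out. `[O+:3]#[C-:11]` is carbon monoxide, drawn with a positive formal charge on O3 and a negative one on C11. `O[CH:8]=[C:4]=[NH:5]` is a chain of C8, C4 and N5 with two double bonds that meet at C4; C8 keeps its hydroxyl group and its hydrogen, and N5 now bears the former H11. The stereocentre at C8 is gone.

For the second reaction, in kcal/mol: 55.2 in electronic energy, 50.7 with zero-point energy, 50.9 as an enthalpy, 50.2 as a free energy (harmonic, 1 atm), 50.4 as a free energy (low modes after Grimme, 1 M). From 1 atm to 1 M neither free-energy barrier moves: in each reaction one species becomes one saddle point. What is left of the last step once the standard state is set aside, about +0.2 in the first reaction and about +0.1 kcal/mol in the second, is the low modes' treatment after Grimme.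

Read off the drawings, the two have several things in common. Each starting molecule holds a carbonyl group, a nitrogen and one stereocentre, and each stereocentre vanishes. Each gives a product in which two double bonds meet at one carbon and a nitrogen with a hydrogen stands at the end of that unit. They differ in many ways too. One starting molecule is a ring, the other an open chain. One cuts two bonds and joins nothing, the other cuts two and makes a new bond to nitrogen. One leaves all its hydrogens in place, the other passes a hydrogen along. The fragments differ, and the rings of reacting atoms at the two transition states differ in their count.

Set the ring opening beside the loss of carbon monoxide: one or more of the bonds that form or break in the second reaction end at a hydrogen atom, in the first reaction none does; both start from one molecule and end as more than one.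

For the lactam and the cyano aldehyde the calculation finds that in electronic energy the second reaction's barrier is the higher by 3.1 kcal/mol, in free energy (low modes after Grimme, 1 M) by 1.7 kcal/mol: the gap has shrunk by 1.4 kcal/mol.

Between ring cleavage and hydrogen shift, zero-point energy shifts the second reaction's barrier by -4.5 and the first reaction's by -2.9 kcal/mol; 1.6 kcal/mol lies between the two steps, and the lower one is the second reaction's. Where the bonds to hydrogen are concerned, above 2,500 cm-1 the first reaction has seven modes in the reactant and seven at the saddle point, the second three and two; in both the first count equals the number of bonds to hydrogen atoms; in the second reaction one bond to hydrogen breaks, C11-H11, and one such mode is missing at the saddle point; in the first reaction none breaks and none is missing. Sorting each molecule's contributions, the computed result is that of the two zero-point steps the modes above 2,500 cm-1 give +0.2 in the first reaction and -3.8 kcal/mol in the second, 4.0 kcal/mol apart, the lower in the second reaction; all other modes together give -3.1 in the first and -0.7 kcal/mol in the second. Ring cleavage and hydrogen shift make a pair in which, as in 78 of 100 pairs of this kind, the reaction with a hydrogen among the atoms whose bonds form or break has the lower zero-point step. The modes above 2,500 cm-1 are the stretches of the bonds to hydrogen; in the second reaction the hydrogen whose bond breaks has no such stretch at the saddle point, and that stretch's zero-point energy comes off the barrier.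

For the lactam that splits into propene and isocyanic acid, -2.9 kcal/mol is the first reaction's zero-point step; the 2,894 reactions from one molecule with no hydrogen among the atoms whose bonds form or break, whose changing bonds close a ring of four, have a median of -1.9, with the first tenth at -3.3 and the last at -0.8 kcal/mol: it lies between the two tenths. With the aldehyde that hands its formyl hydrogen to the cyano nitrogen, -4.5 kcal/mol is the second reaction's zero-point step; the 624 reactions from one molecule, where a hydrogen goes from carbon to nitrogen, have a median of -3.9, with the first tenth at -4.9 and the last at -3.1 kcal/mol: it lies between the two tenths.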